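We begin at the reactant end of the path, with `COC(=O)[CH2:2][C:7]1([N+:6](C)(C)[O-:9])CCC1` on the board. Let us read it atom by atom. N6 carries a formal positive charge, two methyl groups and O9. O9 carries a formal negative charge and has no other neighbour. C7 is the carbon bonded to N6. The molecule holds a four-membered carbon ring. C7 is a member of that ring. C2 stands next to C7, outside the ring, and it bears the ester group and H2.

Now we write the whole step across the board: `COC(=O)[CH2:2][C:7]1([N+:6](C)(C)[O-:9])CCC1>>COC(=O)[CH:2]=[C:7]1CCC1.C[N:6](C)[OH:9]`. As drawn, from left to right, this step is a Cope elimination.

What has to change can be read from the two sides of the arrow. H2 goes from C2 to O9, so H2-O9 forms and H2-C2 breaks. C7-N6 breaks too, and N6 and O9 leave with H2 in `CN(C)O`. C2-C7 rises to a double bond in `COC(=O)C=C1CCC1`. The ester group and the ring stay as they are drawn.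

We fix our terms on the board. For the numbers, what follows is electronic energy at B3LYP-D3(BJ)/def2-SVP in the gas phase, with each barrier counted from the minimum at the reactant end of the path, wherever nothing else is named. Bond orders are Wiberg bond orders in the IAO basis.

Where on the path does the transition state lie? The transition state is reached at 17% of the stretch of the path in which the bonds change. And how high does it stand? The calculation gives a barrier of 7.6 kcal/mol in electronic energy above the minimum at the reactant end of the path at B3LYP-D3(BJ)/def2-SVP in the gas phase. Right beside it we write a barrier of 11.4 kcal/mol in electronic energy above the minimum at the reactant end of the path at ωB97M-V/def2-TZVP//B3LYP-D3(BJ)/def2-SVP in the gas phase.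

Do the bonds change together or one after the other? Along the path H2-C2 and H2-O9 change together. Along the path H2-O9 changes before C7-N6. As for the form of the path, the path runs in two stages through a single transition state, with no minimum between them.

How far have the three bonds moved at the transition state? At the transition state the three forming and breaking bonds stand, on average, at 41% of their change in bond order; under 40% counts as early and over 60% as late, so it is central; the per cent of the stretch measures something else, the place on the way. Which of the two breaking bonds, H2-C2 or C7-N6, has come further there? At the transition state, C7-N6 is less advanced than H2-C2.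

Now we watch H2 and N6 on the far side of the saddle point: at 26% of the stretch of the path in which the bonds change, the electronic energy at B3LYP-D3(BJ)/def2-SVP in the gas phase is 6.6 kcal/mol above the minimum at the reactant end of the path, with H2-O9 at 1.05 Å (bond order 0.64), H2-C2 at 1.66 Å (0.22), C7-N6 at 1.77 Å (0.61).

Then we stay with C7-N6 and with the former H2 on O9: at 97% of that stretch the energy is -2.9 kcal/mol, with H2-O9 at 0.98 Å (bond order 0.81), H2-C2 at 2.08 Å (0.05), C7-N6 at 2.57 Å (0.08).

At 97% of that stretch the path is not yet at its end: the energy there lies 5.2 kcal/mol above the minimum at the product end of the path. The step as a whole has a -8.1 kcal/mol reaction energy in electronic energy between the minima at the two ends of the path at B3LYP-D3(BJ)/def2-SVP in the gas phase.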